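`C[C:9](=[C:8]=N)[C:4](=O)[CH2:7]C`

Notes to self, ethyl shift with ring closure. The bonds that change run through four atoms, C7, C9, C8 and C4, and at the saddle point these reacting atoms form a ring of four. The whole step is `C[C:9](=[C:8]=N)[C:4](=O)[CH2:7]C>>[H]/N=[C:8]1\[C:4](=O)[C:9]1(C)[CH2:7]C`.

Reading the reactant `C[C:9](=[C:8]=N)[C:4](=O)[CH2:7]C`: C9 carries a methyl group, a double bond to C8 and the carbonyl carbon C4. C8 is also double-bonded to nitrogen. C4 holds the ethyl group through its methylene carbon C7. Reading the product `[H]/N=[C:8]1\[C:4](=O)[C:9]1(C)[CH2:7]C`: the ethyl group now stands on C9, and C4, C8 and C9 make up a three-membered ring with the carbonyl oxygen on C4 and the imine nitrogen on C8.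

Bond by bond: C7-C4 breaks. C7-C9 forms. C4-C8 forms, and that is the bond that makes the small ring. C9-C8 drops to a single bond. Two bonds form and one breaks in the same step.

What is open: how high is the barrier for this step, and by how much does the number differ when the same stationary points are evaluated at other levels?

Convention for everything below: the level is B3LYP-D3(BJ)/def2-SVP in the gas phase and the energies are given in electronic energy, unless something else is named; a barrier is counted from the minimum at the reactant end of the path. The saddle point and both minima were optimised there, and every other level is a single point on those structures.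

At the geometry's own level the climb comes out as a barrier in electronic energy above the minimum at the reactant end of the path at B3LYP-D3(BJ)/def2-SVP in the gas phase that comes to 94.9 kcal/mol. The two minima are separated by a reaction energy in electronic energy between the minima at the two ends of the path at B3LYP-D3(BJ)/def2-SVP in the gas phase that comes to 36.7 kcal/mol.

Now the same basis set with the dispersion term left off. The calculation gives a barrier in electronic energy above the minimum at the reactant end of the path at B3LYP/def2-SVP//B3LYP-D3(BJ)/def2-SVP in the gas phase that comes to 95.7 kcal/mol. Against the starting value, in electronic energy in the gas phase, the change from B3LYP-D3(BJ)/def2-SVP to B3LYP/def2-SVP//B3LYP-D3(BJ)/def2-SVP moves the barrier, counted from the minimum at the reactant end of the path, by 0.8 kcal/mol, which counts as about the same. Product against reactant, I get a reaction energy in electronic energy between the minima at the two ends of the path at B3LYP/def2-SVP//B3LYP-D3(BJ)/def2-SVP in the gas phase that comes to 37.2 kcal/mol.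

Next, the two triple-zeta levels. One of them yields a barrier in electronic energy above the minimum at the reactant end of the path at M06-2X/def2-TZVP//B3LYP-D3(BJ)/def2-SVP in the gas phase that comes to 96.0 kcal/mol, alongside a reaction energy in electronic energy between the minima at the two ends of the path at M06-2X/def2-TZVP//B3LYP-D3(BJ)/def2-SVP in the gas phase that comes to 37.4 kcal/mol. As for the difference, in electronic energy in the gas phase, the change from B3LYP-D3(BJ)/def2-SVP to M06-2X/def2-TZVP//B3LYP-D3(BJ)/def2-SVP raises the barrier, counted from the minimum at the reactant end of the path, by 1.1 kcal/mol.

The remaining level has a barrier in electronic energy above the minimum at the reactant end of the path at ωB97M-V/def2-TZVP//B3LYP-D3(BJ)/def2-SVP in the gas phase that comes to 97.2 kcal/mol, alongside a reaction energy in electronic energy between the minima at the two ends of the path at ωB97M-V/def2-TZVP//B3LYP-D3(BJ)/def2-SVP in the gas phase that comes to 36.2 kcal/mol. For my records, in electronic energy in the gas phase, the change from B3LYP-D3(BJ)/def2-SVP to ωB97M-V/def2-TZVP//B3LYP-D3(BJ)/def2-SVP raises the barrier, counted from the minimum at the reactant end of the path, by 2.3 kcal/mol.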